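`C[N:9]1N[C:6](=O)[C@H:7](C)[C@@H:4]1O`

Four atoms, N9, C6, C7 and C4, make up the ring of reacting atoms at the saddle point of this fragmentation. The starting material `C[C@H]1C(=O)NN(C)[C@H]1O`, written with labels as `C[N:9]1N[C:6](=O)[C@H:7](C)[C@@H:4]1O`, is a five-membered heterocycle in which N9 carries a methyl group and is attached to C4, the carbon that bears the hydroxyl group. C4 is joined to C7, which carries a methyl group of its own, and C7 is joined to the carbonyl carbon C6. The ring is completed by the unlabelled nitrogen that links C6 back to N9.

The drawn products fix what has to happen. C7-C6 breaks and C4-N9 breaks, which releases C4 and C7 as the enol `C/[CH:7]=[CH:4]\O`, and C4-C7 rises to a double bond. N9-C6 forms, so that N9, C6 and the unlabelled nitrogen are left as the three-membered ring of `CN1NC1=O`. All stationary points of this step were optimised at B3LYP-D3(BJ)/def2-SVP, and the remaining levels enter as single points on those structures.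

What does such a reorganisation cost, and how does the answer depend on the level that is asked? A convention comes beforehand: unless something else is named, an energy here is an electronic energy at B3LYP-D3(BJ)/def2-SVP in the gas phase, and a barrier is counted from the minimum at the reactant end of the path. For the climb to the saddle point, keeping the structures of the saddle point and of the minima on both sides as B3LYP-D3(BJ)/def2-SVP gave them, the barrier in electronic energy above the minimum at the reactant end of the path in the gas phase is 89.0 kcal/mol at B3LYP-D3(BJ)/def2-SVP, 91.1 kcal/mol at M06-2X/def2-TZVP and 92.3 kcal/mol at ωB97M-V/def2-TZVP.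

The energy of the step as a whole is a separate matter. The geometry's own level yields a 54.2 kcal/mol reaction energy in electronic energy between the minima at the two ends of the path at B3LYP-D3(BJ)/def2-SVP in the gas phase. The two single-point levels return a 53.0 kcal/mol reaction energy in electronic energy between the minima at the two ends of the path at M06-2X/def2-TZVP//B3LYP-D3(BJ)/def2-SVP in the gas phase and a 55.0 kcal/mol reaction energy in electronic energy between the minima at the two ends of the path at ωB97M-V/def2-TZVP//B3LYP-D3(BJ)/def2-SVP in the gas phase.

There remain the differences in the barrier against the geometry's own level, taken in the same order. Going from B3LYP-D3(BJ)/def2-SVP to M06-2X/def2-TZVP//B3LYP-D3(BJ)/def2-SVP, in electronic energy in the gas phase, raises the barrier, counted from the minimum at the reactant end of the path, by 2.1 kcal/mol. Going from B3LYP-D3(BJ)/def2-SVP to ωB97M-V/def2-TZVP//B3LYP-D3(BJ)/def2-SVP, in electronic energy in the gas phase, raises the barrier, counted from the minimum at the reactant end of the path, by 3.3 kcal/mol.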